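The question is which bonds change when the open-chain ylide closes to a ring, where the transition state lies on that path, and how high it stands.

The answer begins at the reactant end of the path, where the chain is open and the new bond is absent. The reaction as drawn is `CC[C:3](=[O:9])[CH-:4][N+:5]#[C:8]C(OC)OC>>CC[c:3]1[o:9][c:8](C(OC)OC)[n:5][cH:4]1`. As drawn, from left to right, this step is a ring closure of a C-acyl nitrile ylide to an oxazole.

In the reactant, C3 bears the ethyl group and a double bond to O9. C3 is also bonded to C4, a carbon with one hydrogen and a formal negative charge. C4 is bonded to N5, which has a formal positive charge and a triple bond to C8. C8 bears the carbon with the two methoxy groups. O9 and C8 stand at the two ends of this chain and share no bond.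

The product as drawn holds a five-membered ring. Its ring atoms are O9, C3, C4, N5 and C8. The ethyl group stays on C3, the carbon with the two methoxy groups stays on C8, and the hydrogen stays on C4. The formal charges of the reactant are gone from the product as drawn.

As to the bonds, charges are IAO charges and bond orders are Wiberg bond orders in the IAO basis. C8-O9 is the one bond drawn as forming, and it closes the ring. In the ring, C3-O9 drops to a single bond and C4-C3 gains double-bond character. C8-N5 is drawn triple on the left and as a ring bond on the right.

For the energies, unless something else is named, an energy here is an electronic energy at B3LYP-D3(BJ)/def2-SVP in the gas phase and a barrier is counted from the minimum at the reactant end of the path.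

Where does the transition state lie? The transition state comes at 28% of the stretch of the path in which the bonds change. C8 and O9 are the atoms to look at there. 28% into the stretch of the path in which the bonds change, the electronic energy at B3LYP-D3(BJ)/def2-SVP in the gas phase stands at 4.0 kcal/mol above the minimum at the reactant end of the path; C8-O9 is 2.38 Å long (bond order 0.21).

How high is the transition state? The calculation gives a 4.0 kcal/mol barrier in electronic energy above the minimum at the reactant end of the path at B3LYP-D3(BJ)/def2-SVP in the gas phase. Beside it stands a 3.3 kcal/mol barrier in electronic energy above the minimum at the reactant end of the path at ωB97M-V/def2-TZVP//B3LYP-D3(BJ)/def2-SVP in the gas phase.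

How far has the forming bond come at the transition state? Early or late is judged here by the bond order: the forming bond has come 15% of its way at the transition state (early under 40%, late over 60%), which makes it early; the place on the way, in per cent of the stretch, is a second measure. The path runs in one stage.

Where on the path does C8-O9 reach the middle of its change? C8-O9 has made half of its change by 64% of the stretch of the path in which the bonds change.

The atoms to look at next are again C8 and O9. 96% into the stretch of the path in which the bonds change, the electronic energy at B3LYP-D3(BJ)/def2-SVP in the gas phase stands at 25.3 kcal/mol below the minimum at the reactant end of the path; C8-O9 is 1.46 Å long (bond order 1.01). From the point at 96% of that stretch the energy has 14.2 kcal/mol yet to fall to the minimum at the product end of the path. The calculation gives a reaction energy of -39.5 kcal/mol in electronic energy between the minima at the two ends of the path at B3LYP-D3(BJ)/def2-SVP in the gas phase. This step's reaction energy is better taken from ωB97M-V/def2-TZVP, which on the same geometries gives -47.0 kcal/mol.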